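In `Fc1ccccc1[C:8]#[N+:4][S-:6].FC(F)(F)[C:1]#[CH:5]>>Fc1ccccc1-[c:8]1[n:4][s:6][cH:5][c:1]1C(F)(F)F`, the bonds to be made are C8-C1 and S6-C5, and C8-N4 and C1-C5 are the two bonds whose order changes; no bond is broken outright.

As drawn, from left to right, this step is a 1,3-dipolar cycloaddition of a nitrile sulfide to an alkyne.

What does the nitrile sulfide bring? `Fc1ccccc1[C:8]#[N+:4][S-:6]` is a benzene ring with two neighbouring substituents: a fluorine on one ring carbon and, on the next ring carbon, the three-atom chain C8, N4, S6. C8 is joined to the benzene ring and carries a triple bond to N4. N4 bears the formal positive charge. S6, the end of the chain, bears the formal negative charge and is bonded to N4 alone.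

What does the alkyne bring? `[CH:5]#[C:1]C(F)(F)F` has a triple bond between C1 and C5 and no formal charges. C1 bears the trifluoromethyl group. C5 is the terminal carbon and bears a hydrogen.

Which ends are joined? As drawn, C8 bonds to C1, the alkyne carbon with the trifluoromethyl group, and S6 bonds to C5, the alkyne carbon with the hydrogen. Each end of the three-atom chain thus takes one alkyne carbon. No atom leaves: the hydrogen stays on C5, and the fluorophenyl and trifluoromethyl groups stay whole.

What becomes of the bonds already there? C8-N4 is drawn triple in the nitrile sulfide and C1-C5 is drawn triple in the alkyne; in the product each is a bond of the new ring. The nitrogen-sulfur bond stays in place.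

What is new in the product? `Fc1ccccc1-[c:8]1[n:4][s:6][cH:5][c:1]1C(F)(F)F` has a five-membered ring of one sulfur, one nitrogen and three carbons. C8 bears the fluorophenyl ring, C1 the trifluoromethyl group and C5 its hydrogen, S6 is now bonded to N4 and C5, and the formal charges are gone.

B3LYP-D3(BJ)/def2-SVP for energies, geometries and harmonic frequencies alike, ideal gases at 298.15 K and 1 atm each; in this class two molecules meet at the saddle point, and barriers count from the separated molecules.

From electronic to Gibbs free energy a barrier adds three changes: zero-point energy, thermal enthalpy, and entropy times minus the temperature.

2.8 kcal/mol in electronic energy, 15.3 kcal/mol in free energy: a correction of +12.5 kcal/mol.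

The entropy term alone comes to +12.3 kcal/mol: at the saddle point two molecules move as one unit, and free motion has turned into vibration.

Four in five of 337 counted reactions of the class show a correction from +10.6 kcal/mol to +13.8 kcal/mol, median +12.0 kcal/mol; here it lies inside that range.

A margin of 1.8 kcal/mol around the electronic barrier plus 12.0 kcal/mol took in at least four in five of these reactions: keep it for a further reaction.

This reaction's own sum, 14.8 kcal/mol, misses the computed 15.3 kcal/mol by 0.5 kcal/mol: inside the margin.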